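What could the forecaster see, and what not? It saw the structures, the list of changing bonds, the level and the medium, and it saw no number from any calculation. The step as drawn is `C[C@H:2]([OH:9])[C@@H:8](N)O>>N[CH2:8]O.C[CH:2]=[O:9]`. One molecule goes in and two fragments come out. C2 bears a methyl group and the hydroxyl oxygen O9, C8 bears an amino group and a further hydroxyl group, and C8-C2 joins the two carbons. H9 starts on O9 and has to end on C8, so O9-H9 breaks and C8-H9 forms. C8-C2 breaks in the same step, and C2-O9 gains double-bond character. O9, H9, C8 and C2 form a ring of four atoms at the transition state.

The forecaster reasoned that so small a ring would force H9 along a bent path. It thought the orbitals would overlap poorly on that path. The forecaster judged a four-centre hydrogen transfer coupled to carbon-carbon cleavage to be intrinsically costly, and it expected a barrier to match. The forecaster expected H9 to stand roughly midway between O9 and C8. It pictured the O9-H9 bond stretched appreciably and the C8-H9 bond already substantially formed. It concluded that the transition state would be central, with C8-C2 elongated and yet unbroken.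

What has to be known to test this? Three things: how high the step is, where H9 stands, and how far each bond has come.

Before any energy can mean anything, its terms have to be fixed: unless something else is named, an energy here is an electronic energy at ωB97M-V/def2-TZVP on geometries from B3LYP-D3(BJ)/def2-SVP in the gas phase, and a barrier is counted from the minimum at the reactant end of the path. How high, then, is the step? The calculation gives a barrier of 95.0 kcal/mol in electronic energy above the minimum at the reactant end of the path at ωB97M-V/def2-TZVP//B3LYP-D3(BJ)/def2-SVP in the gas phase. The blind forecast of 62.0 kcal/mol for the barrier in electronic energy above the minimum at the reactant end of the path at ωB97M-V/def2-TZVP//B3LYP-D3(BJ)/def2-SVP in the gas phase lies 33.0 kcal/mol under the calculated value. And the balance of the whole step? The calculation also sets down a reaction energy in electronic energy between the minima at the two ends of the path at ωB97M-V/def2-TZVP//B3LYP-D3(BJ)/def2-SVP in the gas phase that comes to 11.5 kcal/mol. Does anything interrupt the path between its two ends? The path runs in one stage.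

Where, then, does H9 stand? For the bond that H9 leaves, the path opens with an O9-H9 distance of 0.97 Å at the reactant end of the path. Then comes an O9-H9 distance of 1.32 Å at the transition state. The forecast of 1.25 Å for O9-H9 is 0.07 Å shorter than the calculated value and counts as a hit. The bond that H9 makes settles at a C8-H9 distance of 1.11 Å at the product end of the path, and the point in question here is a C8-H9 distance of 1.44 Å at the transition state. The forecast of 1.40 Å for C8-H9 is 0.04 Å shorter than the calculated value and counts as a hit. What of the carbon-carbon bond? The path opens there with a C8-C2 distance of 1.54 Å at the reactant end of the path, and the optimised saddle point has a C8-C2 distance of 2.06 Å at the transition state.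

Distances leave open how much of each bond is still there. To put that in figures, by bond order is meant the Wiberg bond order in the IAO basis, by charge the IAO charge, at B3LYP-D3(BJ)/def2-SVP. The two bonds to H9 come out with a C8-H9 bond order of 0.23 at the transition state and an O9-H9 bond order of 0.25. The two bonds on C2 show a C8-C2 bond order of 0.40 and a C2-O9 bond order of 1.13. Are those values large or small for each bond? That depends on the change each bond has to make. Measured along that change, C8-H9 has covered 25% of the way to its product bond order, and O9-H9 has covered 71% of the way to its product bond order. For the carbon-carbon bond, C8-C2 has covered 58% of the way to its product bond order. Side by side, at the transition state, O9-H9 is further along than C8-H9, and at the transition state, C8-H9 is less advanced than C8-C2. On average the three forming and breaking bonds stand at 51% of their change in bond order at the transition state. The blind forecast that the transition state would be central holds: this is a central transition state.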